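In `O=[C:4]1[CH2:3][C:6](C2CCCC2)=[CH:2][CH2:8][O:5]1>>O=[C:4]=[O:5].C1CCC([C:6](=[CH2:3])[CH:2]=[CH2:8])C1`, the bonds that have to break are C3-C4 and C8-O5, both single bonds of one ring.

The step drawn here, read from left to right, is a retro-hetero-Diels-Alder loss of carbon dioxide from a 3,6-dihydro-2-pyranone to a diene.

The starting molecule is a six-membered cyclic ester whose ring runs through C4, C3, C6, C2, C8 and O5 and back to C4. C4 is the carbonyl carbon, bearing the carbonyl oxygen and the ring oxygen O5. C3 is a methylene group between C4 and C6. C6 and C2 share the ring's carbon-carbon double bond; C6 carries a cyclopentyl group and C2 one hydrogen. C8 is a methylene group on O5.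

Loss of C3-C4 and C8-O5 opens the ring and gives two molecules. One is carbon dioxide: O5-C4 rises to a double bond, and C4 now bears two doubly bonded oxygens. The other is an open-chain diene: C3-C6 rises to a double bond, C2-C8 rises to a double bond, and C6-C2 drops to a single bond. C3 and C8 are now its two methylene ends, and C6, which bears the cyclopentyl group, is an inner diene carbon.

One level throughout, B3LYP-D3(BJ)/def2-SVP, geometries and harmonic frequencies included; 298.15 K, an ideal gas at 1 atm; in this class one molecule passes through the saddle point; each barrier is taken from the reactant at its lowest located minimum.

A Gibbs free energy of activation adds to the electronic barrier the changes in zero-point energy, thermal enthalpy and, times minus the temperature, entropy.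

In electronic energy the barrier is 37.9 kcal/mol, in free energy 36.2 kcal/mol: this step's correction comes to -1.7 kcal/mol.

Over 491 counted steps of the class: a median correction of -2.2 kcal/mol, -2.9 kcal/mol to -1.4 kcal/mol for four in five; this step's correction lies inside that range.

The rule to carry over: electronic barrier less 2.2 kcal/mol gives the barrier in free energy, within 0.8 kcal/mol for at least four in five counted steps.

37.9 kcal/mol less 2.2 kcal/mol leaves 35.7 kcal/mol; computed: 36.2 kcal/mol; the gap, 0.5 kcal/mol, lies inside the margin.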